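In `CC[C:8](=[O:1])/[CH:2]=[C:7](/C)[O:9][C:6](=O)CC>>CC/[C:8]([O:1][C:6](=O)CC)=[CH:2]/[C:7](C)=[O:9]`, the ketone carbon C8 carries an ethyl group and the carbonyl oxygen O1, and its remaining bond runs to C2, a vinylic carbon with one hydrogen. C2 is double-bonded to C7, which carries a methyl group and the oxygen O9. O9 is the ester oxygen of an enol ester: it joins C7 to C6, the carbonyl carbon of a propanoyl group. The ketone oxygen O1 and the ester oxygen O9 stand at the two ends of the chain O1, C8, C2, C7, O9. The propanoyl group moves from O9 to O1: the bond O1-C6 forms at the ketone oxygen and the bond O9-C6 breaks at the enol oxygen. Along the chain, C8-C2 rises to a double bond, C2-C7 drops to a single bond, C7-O9 rises to a double bond and O1-C8 drops to a single bond. The product is an enol ester again, now with O1 as its ester oxygen and the ethyl-bearing C8 as its enol carbon, while C7 is the carbonyl carbon of an acetyl group.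

Of this reaction's class 34 reactions are computed by us and summarised on a card (the numbers of one class's reactions, counted together); each is, as drawn, a 1,5-shift of an acyl group between the two oxygens of an enol ester of a 1,3-dicarbonyl compound; these reactions all start from an enol ester, carbonate, thiocarbonate or carbamate formed at the acetyl group of a 1,3-diketone or the formyl group of a 3-oxoaldehyde. Measured from the minimum at the reactant end of the path, every barrier here is an electronic energy at ωB97M-V/def2-TZVP//B3LYP-D3(BJ)/def2-SVP in the gas phase. On the card the middle eight tenths of the barriers run from 13.8 kcal/mol to 17.5 kcal/mol, around a median of 14.8 kcal/mol. Tried on its own members, each left out in turn, the median of the others misses the calculated barrier by 1.5 kcal/mol on the mean; 71% of these estimates lie within two kcal/mol. This reaction's own estimate, made without it, is 14.8 kcal/mol. For this reaction the calculation gives a barrier of 13.7 kcal/mol. This reaction's barrier falls at the lower edge of the span of eight of ten of the card's barriers, within 0.1 kcal/mol of that end. The estimate came out 1.1 kcal/mol too high, a miss smaller than the card's mean error of 1.5 kcal/mol. At the saddle point, for O1-C6 the card's middle eight tenths run from 1.71 Å to 1.79 Å, the card's estimate is 1.75 Å, the calculated length 1.76 Å; for O9-C6 the card's middle eight tenths run from 1.70 Å to 1.80 Å, the card's estimate is 1.76 Å, the calculated length 1.74 Å.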